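The ring in which the bonds change comes from this reaction, `[CH:1]#[N+:3][O-:9].O=C1C=CC(=O)N1C[CH:7]=[CH2:2]>>O=C1C=CC(=O)N1C[C@H:7]1[CH:1]=[N:3][O:9][CH2:2]1`, and at the transition state its five reacting atoms are C1, N3, O9, C2 and C7.

What does each partner bring to that ring? One partner, `[CH:1]#[N+:3][O-:9]`, is a nitrile oxide, a chain of three heavy atoms. C1 carries one hydrogen and a triple bond to N3, N3 bears the formal positive charge, and O9 bears the formal negative charge. Both ends of this chain are open to a new bond. The other partner, `[CH2:2]=[CH:7]CN1C(=O)C=CC1=O`, brings the pair C7 and C2, joined by a double bond. C2 is the terminal carbon, and C7 carries a methylene group that is attached to the nitrogen of a maleimide ring.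

Which double bond of that second partner reacts? It holds two carbon-carbon double bonds, one in the ring of five atoms between the two carbonyl groups and one at the end of the side chain. The product as drawn keeps the ring double bond untouched, so the reaction takes place at C7 and C2 alone.

Which end meets which? The drawn product answers this. C1 is bonded to C7, and O9 is bonded to C2. The new ring of the product runs C7, C1, N3, O9, C2 and back to C7, and it has five atoms. The methylene group that links it to the maleimide stays on C7, so the side chain stands next to C1. C2 is now a methylene group between O9 and C7, and C7 is a stereocentre. The formal charges on N3 and O9 are gone.

How high is the barrier to this ring?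

No structure was relaxed in a solvent: each number there rests on single points at the gas-phase geometries and is set against the gas phase; energies are electronic, at B3LYP-D3(BJ)/def2-SVP, the barrier counted from the complex of the two partners; 0.5 kcal/mol or less counts as about the same. The calculation gives this ring closure a barrier of 15.6 kcal/mol in the gas phase.

In the conductor-like model acetonitrile raises the barrier by 1.3 kcal/mol and toluene raises it by 0.7 kcal/mol. In SMD acetonitrile raises the barrier by 1.1 kcal/mol and toluene raises it by 0.6 kcal/mol. For each solvent the two continuum models, the conductor-like one and SMD, give barriers within 0.5 kcal/mol of each other.

Which atoms of the two partners take part in the ring? By charge is meant the IAO charge. The labelled atoms are C1, N3 and O9 of the nitrile oxide and C7 and C2 of the side chain's double bond, and at them C1-C7 and O9-C2 form, C1-N3 drops to a double bond and C7-C2 drops to a single bond. At the transition state the labelled atoms bear 0.20 e less charge, signs aside, than at the reactant end of the path. In every 100 steps computed alike whose labelled atoms bear over 0.10 e less charge, signs aside, at the transition state, acetonitrile in the conductor-like model lowers the barrier in 31, raises it in 33 and leaves it about the same in 36: this step belongs to the 33 with the higher barrier; in SMD acetonitrile raises this step's barrier.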